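I start with the drawing: `Br[c:9]1o[cH:2][cH:3][cH:1]1.N#Cc1cccc([CH:8]=[O:6])c1>>N#Cc1cccc([C@@H:8]2[C@@H:2]3O[C@@:9](Br)([CH:1]=[CH:3]3)[O:6]2)c1`. Bromine sits on C9, right next to the ring oxygen. C2 carries hydrogen on the other side of that oxygen. In the aldehyde, C8 carries hydrogen and the aryl ring, and the cyano group stands meta to it. Two bonds must form: C2-C8 and C9-O6. C8-O6, C2-C3 and C1-C9 drop to single bonds. C3-C1 rises to a double bond. The furan oxygen ends up as a bridge between C2 and C9. As drawn, from left to right, this step is a hetero-Diels-Alder reaction of a diene with a heterodienophile. The saddle point is exo, and the reacting atoms form a ring of six atoms there.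

What should this cost? The forecaster reasoned that the cyano group would make the aldehyde a better electrophile. It reasoned that the bromine would make the furan a poorer donor. The forecaster judged that the two effects would roughly cancel.

And the end point? The furan would have to give up its ring stabilisation, and a strong carbon-oxygen double bond would be traded away. Conjugation of the aldehyde with the aryl ring would be lost too. The forecaster assumed that contacts between the aryl ring and the bicycle would give only some of that back. It concluded that the product would lie above the separated reactants in electronic energy.

Now I fix my terms: unless something else is named, an energy here is an electronic energy at ωB97M-V/def2-TZVP on geometries from B3LYP-D3(BJ)/def2-SVP in the gas phase and a barrier is counted from the separated molecules. The calculation finds a barrier of 23.5 kcal/mol above the separated molecules, in electronic energy at ωB97M-V/def2-TZVP//B3LYP-D3(BJ)/def2-SVP in the gas phase. As to the climb, the blind forecast of 30.0 kcal/mol for the barrier in electronic energy above the separated molecules at ωB97M-V/def2-TZVP//B3LYP-D3(BJ)/def2-SVP in the gas phase proved 6.5 kcal/mol too high.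

Now I move the zero to the complex of the two partners. The climb from there comes out as a barrier of 28.2 kcal/mol above the complex of the two partners, in electronic energy at ωB97M-V/def2-TZVP//B3LYP-D3(BJ)/def2-SVP in the gas phase. Counted from the complex of the two partners the barrier in electronic energy at B3LYP-D3(BJ)/def2-SVP in the gas phase is 6.5 kcal/mol higher than counted from the separated molecules. The depth of the complex is no sharp number here: in a double-zeta basis close partners borrow each other's basis functions, and that lowers both the complex and the transition state by a few kcal/mol against the separated molecules.

Next I keep the structures and change the level. Keeping the structures of the saddle point and of the minima on both sides as B3LYP-D3(BJ)/def2-SVP gave them, the barrier in electronic energy above the separated molecules in the gas phase is 23.2 kcal/mol at B3LYP-D3(BJ)/def2-SVP, 29.7 kcal/mol at B3LYP/6-31G(d), 26.2 kcal/mol at B3LYP-D3(BJ)/def2-TZVP, 24.4 kcal/mol at ωB97X-D/def2-SVP and 23.5 kcal/mol at ωB97M-V/def2-TZVP. Each entry has its own gap from the first one. For the second entry, going from B3LYP-D3(BJ)/def2-SVP to B3LYP/6-31G(d)//B3LYP-D3(BJ)/def2-SVP, in electronic energy in the gas phase, raises the barrier, counted from the separated molecules, by 6.5 kcal/mol. With the third, going from B3LYP-D3(BJ)/def2-SVP to B3LYP-D3(BJ)/def2-TZVP//B3LYP-D3(BJ)/def2-SVP, in electronic energy in the gas phase, raises the barrier, counted from the separated molecules, by 3.0 kcal/mol. The fourth entry goes the same way: going from B3LYP-D3(BJ)/def2-SVP to ωB97X-D/def2-SVP//B3LYP-D3(BJ)/def2-SVP, in electronic energy in the gas phase, raises the barrier, counted from the separated molecules, by 1.2 kcal/mol.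

Last, I ask where the step leads. The step has a 1.0 kcal/mol reaction energy between the separate, relaxed molecules of the two sides, in electronic energy at ωB97M-V/def2-TZVP//B3LYP-D3(BJ)/def2-SVP in the gas phase. The blind forecast of 4.0 kcal/mol for the reaction energy in electronic energy between the separate, relaxed molecules of the two sides at ωB97M-V/def2-TZVP//B3LYP-D3(BJ)/def2-SVP in the gas phase proved 3.0 kcal/mol too high. The path has a 5.7 kcal/mol reaction energy between the minima at the two ends of the path, in electronic energy at ωB97M-V/def2-TZVP//B3LYP-D3(BJ)/def2-SVP in the gas phase. The calculation shows a 13.5 kcal/mol reaction energy between the minima at the two ends of the path, in electronic energy at B3LYP-D3(BJ)/def2-SVP in the gas phase.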